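`C/[N+:6]([CH2-:5])=[CH:2]\C.C1COC(C[C:9]#[CH:4])O1`

Two bonds have to be made, C2-C9 and C5-C4, and the drawing has none broken outright. The reaction as drawn is `C/[N+:6]([CH2-:5])=[CH:2]\C.C1COC(C[C:9]#[CH:4])O1>>C[N:6]1[CH2:5][CH:4]=[C:9](CC2OCCO2)[C@@H:2]1C`. The step drawn here, read from left to right, is a 1,3-dipolar cycloaddition of an azomethine ylide to an alkyne.

Take the partners one at a time. One partner, `C/[N+:6]([CH2-:5])=[CH:2]\C`, is built around N6, which carries a methyl group and a positive formal charge. N6 is joined to C5, a methylene end with a negative formal charge, and by a double bond to C2, which holds a methyl group and one hydrogen. C2 and C5 are the two ends of this three-atom unit, with N6 in the middle. The other partner, `C1COC(C[C:9]#[CH:4])O1`, ends in a triple bond between C9 and C4. C4 is the terminal carbon with its hydrogen, and C9 carries a methylene link to a five-membered ring with two oxygens.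

Now the other side of the arrow. In `C[N:6]1[CH2:5][CH:4]=[C:9](CC2OCCO2)[C@@H:2]1C`, C5 is bonded to C4 and C2 to C9, and the new ring of five atoms runs N6, C5, C4, C9, C2. C2-N6 drops to a single bond. The triple bond between C9 and C4 is drawn there as a double bond, with C4 still holding its hydrogen and C9 its side chain. N6 keeps its methyl group, C2 keeps its methyl group and becomes a stereocentre, and the product as drawn carries no formal charges.

The level is B3LYP-D3(BJ)/def2-SVP in the gas phase, the energies are given in electronic energy and a barrier is counted from the complex of the two partners, unless something else is named. Bond orders are Wiberg bond orders in the IAO basis.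

The atoms to watch are the two pairs that must meet: C2 with C9, and C5 with C4. In the calculation, once 1% of the stretch of the path in which the bonds change lies behind, the electronic energy at B3LYP-D3(BJ)/def2-SVP in the gas phase has come to 1.7 kcal/mol above the complex of the two partners; C2-C9 measures 2.87 Å (bond order 0.06), C5-C4 measures 2.82 Å (0.07).

Where does the transition state lie? The transition state is reached at 25% of the stretch of the path in which the bonds change.

How high is the barrier? The calculation gives a barrier that comes to 3.2 kcal/mol above the complex of the two partners, in electronic energy at B3LYP-D3(BJ)/def2-SVP in the gas phase. Beside it stands a barrier that comes to 4.1 kcal/mol above the complex of the two partners, in electronic energy at ωB97M-V/def2-TZVP//B3LYP-D3(BJ)/def2-SVP in the gas phase.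

Is this transition state early or late? Early or late is judged here by the bond orders: on average the two forming bonds have come 17% of their way at the transition state (early under 40%, late over 60%), which makes it early; the place on the way, in per cent of the stretch, is a second measure.

The path has a single stage.

Now back to the same four atoms, C2, C9, C5 and C4. The computed path then has it that once 97% of the stretch of the path in which the bonds change lies behind, the electronic energy at B3LYP-D3(BJ)/def2-SVP in the gas phase has come to 61.8 kcal/mol below the complex of the two partners; C2-C9 measures 1.72 Å (bond order 0.90), C5-C4 measures 1.61 Å (0.96).

At 97% of that stretch the path is not yet at its end: the energy there lies 13.7 kcal/mol above the minimum at the product end of the path. Overall the step has a reaction energy of -75.5 kcal/mol between the minima at the two ends of the path, in electronic energy at B3LYP-D3(BJ)/def2-SVP in the gas phase.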